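I begin with the ring in `C[Si](C)(C)C[C@@H:7]1[CH2:6][CH:9]=[N:1]1`. It has four atoms: N1, C7, C6 and C9. C7 carries one hydrogen and the ring's single substituent, a methylene bearing a trimethylsilyl group. Silicon therefore stands one carbon away from C7 and outside the ring. C7 is also the stereocentre as drawn. C6 is a ring methylene with two hydrogens. C9 has one hydrogen and a double bond to N1.

Now the other end: `C[Si](C)(C)C/[CH:7]=[N:1]/[CH:9]=[CH2:6]`. This is an open chain running C7, N1, C9, C6. C7 keeps its side chain, and C6 is now a terminal methylene. The ring is gone, and so is the stereocentre.

The step drawn here, read from left to right, is a four-electron ring opening of a 1-azetine.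

I list the changes. C6-C7 breaks. C6-C9 rises to a double bond. N1-C7 rises to a double bond. C9-N1 drops to a single bond. Nothing new joins two atoms that were apart. Everything starts from the one broken ring bond, so I watch that bond closely.

By bond order is meant the Wiberg bond order in the IAO basis, by charge the IAO charge, at B3LYP-D3(BJ)/def2-SVP.

How long is the breaking bond at the saddle point? The calculation starts from C6-C7 measuring 1.57 Å at the reactant end of the path and reaches C6-C7 measuring 2.10 Å at the transition state.

How far has it travelled in electronic terms? C6-C7 stands at 44% of its change in bond order. The saddle point has C6-C7 with a bond order of 0.57.

What about the three bonds that only change order? I read C6-C9 with a bond order of 1.33, N1-C7 with a bond order of 1.27 and C9-N1 with a bond order of 1.61.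

Next question: what happens to the charge on the two carbons that part? The calculation places -0.29 e on C6 at the reactant end of the path and -0.37 e on C6 at the transition state. For the other carbon I have 0.03 e on C7 at the reactant end of the path and 0.06 e on C7 at the transition state.

Where does the saddle point lie between the two ends? This is a central transition state.

Is there any intermediate stop on the way? The path runs in one stage.

Now I can turn to energy. Barriers are counted from the minimum at the reactant end of the path; unless something else is named they are given in free energy (low modes after Grimme, 1 atm), in the gas phase, at ωB97M-V/def2-TZVP//B3LYP-D3(BJ)/def2-SVP.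

How high is the climb? The step costs a barrier of 28.9 kcal/mol in free energy (low modes after Grimme, 1 atm) above the minimum at the reactant end of the path at ωB97M-V/def2-TZVP//B3LYP-D3(BJ)/def2-SVP in the gas phase.

And where does it end? The path closes with a -8.2 kcal/mol reaction energy in free energy (low modes after Grimme, 1 atm) between the minima at the two ends of the path at ωB97M-V/def2-TZVP//B3LYP-D3(BJ)/def2-SVP in the gas phase.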